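Start at the reactant end of the path, with the whole reaction as drawn: `N#CC[C:3]1=[C:9](Cl)[CH2:8][S:7](=O)(=O)[CH2:5]1>>N#CC[C:3]([C:9](Cl)=[CH2:8])=[CH2:5].O=[S:7]=O`. The left side is one molecule, `N#CC[C:3]1=[C:9](Cl)[CH2:8][S:7](=O)(=O)[CH2:5]1`, and it holds a five-membered ring. Going round that ring one meets C3, C9, C8, S7 and C5, and then C3 again. C3 and C9 carry the one carbon-carbon double bond of the ring. C9 bears a chlorine atom; C3 bears a side chain, a methylene group ending in the cyano group. S7 carries two oxygens, each doubly bonded, and C8 and C5 are the two methylene carbons that join it to the rest of the ring.

The right side holds two molecules, the open chain `[CH2:8]=[C:9](Cl)[C:3](=[CH2:5])CC#N` and `O=[S:7]=O`. Reading across the arrow, C8-S7 breaks and C5-S7 breaks, so S7 leaves with both its oxygens. C8-C9 rises to a double bond, C3-C5 rises to a double bond, and C9-C3 drops to a single bond. The new chain runs through C8, C9, C3 and C5, with a double bond at each end and a single bond at its centre. The chlorine atom stays on C9 and the side chain stays on C3. As drawn, from left to right, this step is a cheletropic loss of sulfur dioxide from a 3-sulfolene to a diene.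

How long are the two bonds to S7 on the way up, and what energy goes with those lengths? The two bonds are followed by length and by bond order; the bond orders are of Wiberg's kind, in the IAO basis. As for the energies, barriers are counted from the minimum at the reactant end of the path; unless something else is named they are given in electronic energy, in the gas phase, at B3LYP-D3(BJ)/def2-SVP. What there is to look at in the molecule is the pair of bonds to S7, and 3% into the stretch of the path in which the bonds change, the electronic energy at B3LYP-D3(BJ)/def2-SVP in the gas phase stands at 6.8 kcal/mol above the minimum at the reactant end of the path; C8-S7 is 1.87 Å long (bond order 0.70), C5-S7 is 1.88 Å long (0.70).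

Where on the path does the transition state lie, and how high is it? The transition state comes at 50% of the stretch of the path in which the bonds change. Judged by how far the bond changes have come, the transition state is central. The step has a barrier in electronic energy above the minimum at the reactant end of the path at B3LYP-D3(BJ)/def2-SVP in the gas phase that comes to 20.3 kcal/mol. Right beside it stands a barrier in electronic energy above the minimum at the reactant end of the path at ωB97M-V/def2-TZVP//B3LYP-D3(BJ)/def2-SVP in the gas phase that comes to 34.0 kcal/mol.

Do C8-S7 and C5-S7 change together or one after the other? Each of the two bonds has its own course on the path, and the place to compare is where each goes through the middle of its change. C8-S7 reaches half of its change at 51% of the stretch of the path in which the bonds change, and C5-S7 reaches half of its change at 45% of that stretch.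

How many stages does the path show? Along the path the bonds change in one stage.

What is left of the two bonds to S7 further along, and what energy stands there? Look once more at S7 and its neighbours C8 and C5: 97% into the stretch of the path in which the bonds change, the electronic energy at B3LYP-D3(BJ)/def2-SVP in the gas phase stands at 8.8 kcal/mol above the minimum at the reactant end of the path; C8-S7 is 2.76 Å long (bond order 0.07), C5-S7 is 2.86 Å long (0.05). At 97% of that stretch the path is not yet at its end: the energy there lies 8.9 kcal/mol above the minimum at the product end of the path. The calculation gives a -0.1 kcal/mol reaction energy in electronic energy between the minima at the two ends of the path at B3LYP-D3(BJ)/def2-SVP in the gas phase. A basis as small as def2-SVP describes oxidised sulfur poorly. On the same geometries the more reliable ωB97M-V/def2-TZVP gives this step a reaction energy of +13.0 kcal/mol. In electronic energy the step is therefore uphill, not downhill.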